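For the reaction `C/[N:5]=[CH:7]\C.O[CH2:6][NH:1][NH2:9]>>C[NH:5][CH:7](C)[CH2:6]O.[H]/[N:9]=[N:1]\[H]`, which bonds change, how high is the barrier, where does the transition state lie, and do the bonds change together or one after the other?

The reactant end holds two molecules. The one written `C/[N:5]=[CH:7]\C` has a double bond between C7 and N5; a methyl group sits on N5, and C7 carries a methyl group and a hydrogen. The other, `O[CH2:6][NH:1][NH2:9]`, is a short chain: C6 bears a hydroxyl group and is joined to N1, and N1 is joined to N9. N1 carries one hydrogen, and N9 carries two, of which H9 is the one that moves.

Reading across the arrow gives the bonds that change. On the product side, `C[NH:5][CH:7](C)[CH2:6]O` has C6 joined to C7 and the former H9 on N5, while `[H]/[N:9]=[N:1]\[H]` holds N1 and N9 with one hydrogen each. So C6-C7 forms and H9-N5 forms; C6-N1 breaks and N9-H9 breaks. C7-N5 drops to a single bond, and N1-N9 rises to a double bond. In this one step C6 passes from N1 to C7, with its hydroxyl group, and H9 passes from N9 to N5. At the transition state the reacting atoms C6, C7, N5, H9, N9 and N1 form a ring of six atoms.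

Three things stay open. How high is the barrier? Where on the path does the transition state lie? Do the bonds change together, or one after the other?

For the answer, the level is B3LYP-D3(BJ)/def2-SVP in the gas phase and the energies are given in electronic energy, unless something else is named; a barrier is counted from the complex of the two partners. Bond orders are Wiberg bond orders in the IAO basis and charges are IAO charges.

Following the path means watching four distances with their bond orders: the new contacts C6-C7 and H9-N5, and the existing bonds C6-N1 and N9-H9. On the climb, the thing to look at is where H9 stands between N9 and N5, and where C6 stands between N1 and C7. In the calculation, at 25% of the stretch of the path in which the bonds change the electronic energy at B3LYP-D3(BJ)/def2-SVP in the gas phase is 52.9 kcal/mol above the complex of the two partners, with C6-C7 at 2.68 Å (bond order 0.03), H9-N5 at 1.63 Å (0.15), C6-N1 at 2.01 Å (0.73), N9-H9 at 1.04 Å (0.76).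

Next comes the top of the climb, and with it the question of height. For the saddle point the calculation finds a barrier in electronic energy above the complex of the two partners at B3LYP-D3(BJ)/def2-SVP in the gas phase that comes to 72.0 kcal/mol. Right beside it stands a barrier in electronic energy above the complex of the two partners at ωB97M-V/def2-TZVP//B3LYP-D3(BJ)/def2-SVP in the gas phase that comes to 84.3 kcal/mol. As for its place on the path, the transition state comes at 43% of the stretch of the path in which the bonds change, and judged by how far the bond changes have come, the transition state is central.

Now the question of sequence, asked of the carbon-carbon contact against the two bonds around H9. Along the path the bonds change in one stage. Within it, along the path H9-N5 changes before C6-C7, and along the path N9-H9 changes before C6-C7. On the stretch itself, H9-N5 reaches half of its change at 40% of the stretch of the path in which the bonds change, and C6-C7 reaches half of its change at 57% of that stretch. For the bond that H9 gives up, N9-H9 reaches half of its change at 39% of that stretch.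

What remains is to read the ring atoms once again, at the close of the stretch in which the bonds change. On the computed path, at 100% of the stretch of the path in which the bonds change the electronic energy at B3LYP-D3(BJ)/def2-SVP in the gas phase is 28.9 kcal/mol above the complex of the two partners, with C6-C7 at 1.64 Å (bond order 0.92), H9-N5 at 1.01 Å (0.86), C6-N1 at 2.63 Å (0.02), N9-H9 at 1.90 Å (0.06). At 100% of that stretch the path is not yet at its end: the energy there lies 18.7 kcal/mol above the minimum at the product end of the path. The calculation gives a reaction energy in electronic energy between the minima at the two ends of the path at B3LYP-D3(BJ)/def2-SVP in the gas phase that comes to 10.2 kcal/mol.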